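On seeing the structures, the forecaster thought of a shift of a saturated carbon from one terminus of a three-atom unit to the other. The reactant is `C=C=CN(C)C(C)O`, written with labels as `C=[C:8]=[CH:5][N:2](C)[CH:3](C)O`, and the product is `C=[C:8](/[CH:5]=[N:2]/C)[CH:3](C)O`. Read off the drawings, C3 bears a methyl group and a hydroxyl group on both sides. In the reactant it is bonded to N2, and in the product to C8. Between the two drawings C3-N2 breaks and C3-C8 forms. Over the same change C8-C5 drops to a single bond and C5-N2 rises to a double bond. The four reacting atoms N2, C3, C8 and C5 form a ring of four atoms at the transition state.

The forecaster reasoned that a migration through so small a ring would be electronically disfavoured as a purely covalent process. It expected polarity to keep the barrier from being prohibitive. The forecaster argued that the oxygen lone pairs would stabilise positive charge developing on the migrating carbon, and that the nitrogen lone pair would feed charge toward the accepting carbon. The forecaster pictured a polarised contact between a cation-like fragment and an anion-like fragment, so both changing bonds should be long. It reasoned that the new carbon-carbon contact would be the longer of the two, since the migrating carbon would have to swing to an atom two positions away while the allene bends. The forecaster judged that the product would be the more stable side, but it reasoned that the charge separation would nevertheless make the transition state central. For the gas phase it expected the lack of solvent to leave the polar arrangement unassisted, and its figure for the barrier should be understood with that in mind.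

Geometry comes first among the results. The calculation places the saddle point at 2.33 Å for C3-N2 and 2.53 Å for C3-C8 at the transition state. For what follows, the charges are IAO charges and the bond orders are of Wiberg's kind, in the IAO basis, at B3LYP-D3(BJ)/def2-SVP on the data set's geometries. In these terms the calculation gives C3-N2 with a bond order of 0.27 at the transition state and C3-C8 with a bond order of 0.31. The two bonds that complete the ring appear as C8-C5 with a bond order of 1.28 and C5-N2 with a bond order of 1.67. On how far each of the forming and breaking bonds has changed: C3-N2 has made 72% of its change in bond order, and C3-C8 has made 32% of its change in bond order. At the transition state, C3-C8 is less advanced than C3-N2. For the pair as a whole, the two forming and breaking bonds have made 52% of their change in bond order on average at the transition state. On the question of polarisation, the calculation assigns a charge of 0.20 e on C3, a charge of -0.25 e on C8 and a charge of -0.26 e on N2.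

The energies need a convention: barriers are counted from the reactant as the data set optimised it on its own; unless something else is named they are given in electronic energy, in the gas phase, at B3LYP-D3/TZVP. Bond orders and charges are ours, at B3LYP-D3(BJ)/def2-SVP on the geometries of the RGD1 data set; the energies are that set's own, at B3LYP-D3/TZVP; the set assigned the saddle point to this reaction with a trained classifier, and it reports no path followed from it at a DFT level. The data set lists this step in the opposite direction: the side told here as the reactant is the one that it lists as the product, and the barrier told here is counted from the data set's own energies of the saddle point and of that side. The calculation gives a barrier of 69.1 kcal/mol in electronic energy at B3LYP-D3/TZVP in the gas phase (above the reactant as the data set optimised it on its own). For the balance between the two sides it gives a reaction energy of -19.5 kcal/mol in electronic energy at B3LYP-D3/TZVP in the gas phase (between the molecules of the two sides, each as the data set optimised it on its own). The way back carries a reverse barrier of 88.6 kcal/mol in electronic energy at B3LYP-D3/TZVP in the gas phase (above the product as the data set optimised it on its own).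

The verdicts can now be taken item by item. On the breaking bond: the blind forecast of 2.05 Å for C3-N2 at the transition state was 0.28 Å too short. On the forming bond: the forecast of 2.25 Å for C3-C8 was 0.28 Å too short. On the position of the saddle point: the blind forecast that the transition state would be central holds: this is a central transition state. On the height of the barrier: the blind forecast of 32.0 kcal/mol for the barrier in electronic energy at B3LYP-D3/TZVP in the gas phase (above the reactant as the data set optimised it on its own) was 37.1 kcal/mol too low.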